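In `C[S:5](C)=O.N#Cc1ccc([C:9](=[O:2])[O:3][OH:6])cc1>>C[S:5](C)(=O)=[O:6].N#Cc1ccc([C:9]([OH:2])=[O:3])cc1`, two methyl groups and one oxygen sit on the reacting sulfur S5, while the reacting peroxy chain of O3, O6 and H6 hangs from the carbonyl carbon C9, and C9 stands on a benzene ring with a cyano group para to it. As drawn, from left to right, this step is an oxidation of a sulfoxide to a sulfone by a peracid. The barrier is computed for the neutral sulfoxide and the neutral peracid in the gas phase, so it gives no rate, and this step alone does not show how a sulfoxide compares with its sulfide. `C[S:5](C)=O` is the sulfoxide and `N#Cc1ccc([C:9](=[O:2])[O:3][OH:6])cc1` is the peracid. In the peracid, C9 holds the ring, a double bond to O2 and a single bond to O3. O3 is joined to O6, and O6 carries H6, the one hydrogen on oxygen in either reactant. Oxygen O6 passes from one molecule to the other: the O6-O3 bond breaks and the S5-O6 bond forms. H6 stays within the peracid's own atoms: the O6-H6 bond breaks and the H6-O2 bond forms. At C9, the C9-O2 bond drops to a single bond and the O3-C9 bond rises to a double bond. In the sulfone `C[S:5](C)(=O)=[O:6]`, S5 starts from three bonded atoms and now has four: two methyl groups and two oxygens, one of them O6. The acid `N#Cc1ccc([C:9](=[O:3])[OH:2])cc1` bears the former H6 on O2 and has O3 as its carbonyl oxygen. Barriers from the separated molecules, in electronic energy, in the gas phase, on geometries optimised at B3LYP-D3(BJ)/def2-SVP. Between B3LYP-D3(BJ)/def2-SVP and B3LYP-D3(BJ)/def2-TZVP this step's barrier moves by +0.6 kcal/mol: from 4.0 kcal/mol to 4.6 kcal/mol. That move has a median of +1.0 kcal/mol in its class (44 steps computed alike) and runs from +0.3 kcal/mol to +1.9 kcal/mol in eight of ten: this step lies inside that span. For a next step computed alike expect the barrier at B3LYP-D3(BJ)/def2-TZVP within 0.9 kcal/mol of its barrier at B3LYP-D3(BJ)/def2-SVP plus the class's median: it held in eight of ten or more of these steps. Left as it stands, this step's 4.0 kcal/mol at B3LYP-D3(BJ)/def2-SVP lies 0.6 kcal/mol from its barrier at B3LYP-D3(BJ)/def2-TZVP; with the median added the sum reads 5.0 kcal/mol and misses by 0.4 kcal/mol: within the allowance. This step is one of the 44 steps counted.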